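The reactant `CO[C@H:5]1[CH2:7][N:9](C)[C:6]1=O` is a four-membered lactam. In its ring, C5 carries a methoxy group, C7 is a methylene carbon, N9 bears a methyl group, and C6 is the carbonyl carbon. The products are `[CH2:7]=[CH:5]OC` and `C[N:9]=[C:6]=O`. Reading one side against the other, C5-C6 breaks and C7-N9 breaks, while C5-C7 rises to a double bond and N9-C6 rises to a double bond. No outside reagent takes part.

The forecaster reasoned that the ring alone would have to pay the whole cost of the fragmentation. It reasoned that the methoxy group on C5 should make a partial positive charge there comfortable, and that N9 could share negative charge through the carbonyl group at C6. The barrier was therefore expected to lie below that of the unsubstituted ring, though the forecaster thought that the help would be limited since the ring would still have to twist. For the reaction energy, the forecaster argued that relief of the ring and a stable cumulene product should count for the fragments. It reasoned that the trade of two sigma bonds for two pi bonds would count against them, so the fragments were expected to end up above the closed ring.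

Any energy needs a convention: the level is ωB97M-V/def2-TZVP//B3LYP-D3(BJ)/def2-SVP in the gas phase and the energies are given in electronic energy, unless something else is named; a barrier is counted from the reactant at its lowest located minimum. For the height of the saddle point, the calculation gives a 59.6 kcal/mol barrier in electronic energy above the reactant at its lowest located minimum at ωB97M-V/def2-TZVP//B3LYP-D3(BJ)/def2-SVP in the gas phase. The blind forecast of 46.0 kcal/mol for the barrier in electronic energy above the reactant at its lowest located minimum at ωB97M-V/def2-TZVP//B3LYP-D3(BJ)/def2-SVP in the gas phase came out 13.6 kcal/mol too low. The two sides of the equation are separated by a 12.0 kcal/mol reaction energy in electronic energy between the separate, relaxed molecules of the two sides at ωB97M-V/def2-TZVP//B3LYP-D3(BJ)/def2-SVP in the gas phase. On this second quantity, the blind forecast of 14.0 kcal/mol for the reaction energy in electronic energy between the separate, relaxed molecules of the two sides at ωB97M-V/def2-TZVP//B3LYP-D3(BJ)/def2-SVP in the gas phase came out 2.0 kcal/mol too high, which counts as a hit.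

The same saddle point carries several values once the level is varied: keeping the structures of the saddle point and of the minima on both sides as B3LYP-D3(BJ)/def2-SVP gave them, the barrier in electronic energy above the reactant at its lowest located minimum in the gas phase is 57.8 kcal/mol at B3LYP-D3(BJ)/def2-SVP, 55.7 kcal/mol at B3LYP/6-31G(d), 63.3 kcal/mol at PBE0-D3(BJ)/def2-SVP, 61.0 kcal/mol at ωB97X-D/6-311+G(d,p) and 59.6 kcal/mol at ωB97M-V/def2-TZVP. Each of these can be set against the level of the geometry. For one, going from B3LYP-D3(BJ)/def2-SVP to B3LYP/6-31G(d)//B3LYP-D3(BJ)/def2-SVP, in electronic energy in the gas phase, lowers the barrier, counted from the reactant at its lowest located minimum, by 2.1 kcal/mol. With another functional, going from B3LYP-D3(BJ)/def2-SVP to PBE0-D3(BJ)/def2-SVP//B3LYP-D3(BJ)/def2-SVP, in electronic energy in the gas phase, raises the barrier, counted from the reactant at its lowest located minimum, by 5.5 kcal/mol. Finally, going from B3LYP-D3(BJ)/def2-SVP to ωB97X-D/6-311+G(d,p)//B3LYP-D3(BJ)/def2-SVP, in electronic energy in the gas phase, raises the barrier, counted from the reactant at its lowest located minimum, by 3.2 kcal/mol.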